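Take the reaction as drawn, `O=S(=O)(c1ccccc1)[N:5]=[N+:7]=[N-:8].CC(=O)[C:6]#[CH:3]>>CC(=O)[c:6]1[n:5](S(=O)(=O)c2ccccc2)[n:7][n:8][cH:3]1`, and read off which groups sit on or next to the reacting atoms. As drawn, from left to right, this step is a 1,3-dipolar cycloaddition of an azide to an alkyne.

Start with the azide, benzenesulfonyl azide. What is it made of? A phenyl ring stands on sulfur, two oxygens are doubly bonded to that sulfur, and a chain of three nitrogens is attached to the sulfur through N5. N5 is the nitrogen that carries the sulfonyl group, and it is drawn with a double bond to N7. N7, the central atom of the chain, has the formal plus charge. N8 stands at the open end of the chain, with the formal minus charge and no substituent.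

Now the alkyne. What sits at its two carbons? C6 bears an acetyl group, a carbonyl carbon with a methyl group on it. C3 is the terminal carbon and bears one hydrogen. The triple bond joins C6 and C3. The sulfonyl group stands directly on one reacting nitrogen and the acetyl group directly on one reacting carbon, while the phenyl ring lies beyond the sulfur and the methyl group beyond the carbonyl carbon.

Which atoms meet? How many bonds form? Two. N5-C6 forms: the nitrogen with the sulfonyl group joins the carbon with the acetyl group. N8-C3 forms: the open end of the azide joins the carbon with the hydrogen. C6-C3 is no longer a triple bond. New in the product is a five-membered ring of three nitrogens and two carbons, with the sulfonyl group on N5, the acetyl group on C6 and the hydrogen on C3.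

In this class two molecules meet at the saddle point; level, geometries and harmonic frequencies: B3LYP-D3(BJ)/def2-SVP; ideal gases, 298.15 K, 1 atm each; barriers count from the separated molecules. From electronic to Gibbs free energy a barrier adds three changes: zero-point energy, thermal enthalpy, and entropy times minus the temperature. 8.0 kcal/mol in electronic energy, 22.2 kcal/mol in free energy: a correction of +14.2 kcal/mol. The entropy term alone comes to +13.8 kcal/mol: at the saddle point two molecules move as one unit, and free motion has turned into vibration. 132 reactions counted for the class: a median correction of +12.4 kcal/mol, four in five between +11.5 kcal/mol and +14.1 kcal/mol; here it lies over that range. Among these reactions a correction of +12.4 kcal/mol brought the electronic barrier to the one in free energy, within a margin of 1.7 kcal/mol, in at least four cases in five. 8.0 kcal/mol plus 12.4 kcal/mol makes 20.4 kcal/mol; computed: 22.2 kcal/mol; the gap, 1.8 kcal/mol, lies outside the margin. On the same geometries the more reliable ωB97M-V/def2-TZVP gives this step an electronic barrier of 16.0 kcal/mol.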